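Let us begin with what the forecaster could see, and what not. It had the two drawn structures, `C[C:4]1([O:7][C:1](=O)C#N)C[CH2:9]1` and `C[C:4](C[CH2:9][C:1](=O)C#N)=[O:7]`, the list of the bonds that change, and the question. It had no energy, no length and no bond order from any calculation. You are in the same position for the next few minutes.

What do the structures say? In the reactant C4 belongs to a three-membered ring, carries a methyl group and is bonded to O7. O7 in turn is bonded to C1, the carbonyl carbon that bears the cyano group. In the product the small ring is gone. C4-C9 breaks, C1-O7 breaks, and C9-C1 forms. C4-O7 rises to a double bond. The acyl group has moved from oxygen to carbon, and an open chain with two carbonyl groups remains. The reacting atoms C4, C9, C1 and O7 form a ring of four atoms at the transition state.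

How did the forecaster go on from there? The forecaster reasoned that opening the small ring would supply the driving force. It thought that the cyano group would make C1 electrophilic, so that C9 would be pulled toward it as the ring bond loosens. The forecaster argued that the methyl group on C4 should support the developing carbonyl character there. Against these aids it expected poor overlap in a four-centre shift of a saturated carbon, and it reasoned that the barrier should therefore stay high for a migration of this kind. For the geometry the forecaster pictured C4-C9 stretched beyond its normal length. It expected C9-C1 to be longer still, since it thought that bond formation to the carbonyl carbon would lag. The forecaster judged that an energy-releasing step should not have a late transition state, and it inferred a central one from breaking and forming that should have come about equally far.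

Now to the calculation, and geometry comes before energy. Where does the ring bond start? The optimised reactant has C4-C9 measuring 1.50 Å at the reactant end of the path. At the saddle point you find C4-C9 measuring 1.89 Å at the transition state. On this ring bond, the forecast of 2.02 Å for C4-C9 was 0.13 Å too long, which counts as a hit. And the new carbon-carbon contact? The same structure shows C9-C1 measuring 2.02 Å. The forecast of 2.25 Å for C9-C1 was 0.23 Å too long. The third bond of the set is the ester bond, with C1-O7 measuring 1.33 Å at the reactant end of the path and C1-O7 measuring 1.65 Å at the transition state.

Lengths alone do not tell you how far a bond has come, and for that you need bond orders. A word on definitions: charges are IAO charges and bond orders are Wiberg bond orders in the IAO basis, at B3LYP-D3(BJ)/def2-SVP. In these terms C4-C9 has covered 63% of the way to its product bond order at the transition state, and C9-C1 has covered 45% of the way to its product bond order. For the ester bond, C1-O7 has covered 51% of the way to its product bond order. The summary figure is that on average the three forming and breaking bonds stand at 53% of their change in bond order. As to where the saddle point lies along the path, the blind forecast that the transition state would be central holds: the saddle point is central. Is there a stop on the way? In the computed profile the path runs in one stage, and the saddle point carries a single imaginary frequency of 733i cm-1.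

That leaves the question of how high the climb is. The convention comes beforehand: energies are given in electronic energy at M06-2X/def2-TZVP//B3LYP-D3(BJ)/def2-SVP in the gas phase, unless something else is named, and a barrier is counted from the minimum at the reactant end of the path. Between its two ends the step has a reaction energy in electronic energy between the minima at the two ends of the path at M06-2X/def2-TZVP//B3LYP-D3(BJ)/def2-SVP in the gas phase that comes to -6.9 kcal/mol. For the climb itself the calculation finds a barrier of 64.7 kcal/mol in electronic energy above the minimum at the reactant end of the path at M06-2X/def2-TZVP//B3LYP-D3(BJ)/def2-SVP in the gas phase. Set beside that number, the blind forecast of 40.0 kcal/mol for the barrier in electronic energy above the minimum at the reactant end of the path at M06-2X/def2-TZVP//B3LYP-D3(BJ)/def2-SVP in the gas phase was 24.7 kcal/mol too low.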